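`CC[C:2]#[N+:6][O-:4].COC(=O)[C:7]#[C:1]C(F)(F)F`

The ring of atoms in which the bonds change at the saddle point has five members, C2, N6, O4, C1 and C7, in the reaction `CC[C:2]#[N+:6][O-:4].COC(=O)[C:7]#[C:1]C(F)(F)F>>CC[c:2]1[n:6][o:4][c:1](C(F)(F)F)[c:7]1C(=O)OC`. As drawn, from left to right, this step is a 1,3-dipolar cycloaddition of a nitrile oxide to an alkyne.

The nitrile oxide `CC[C:2]#[N+:6][O-:4]` has its reacting atoms in a row: C2 is triply bonded to N6, and N6 is singly bonded to O4. N6 carries a formal positive charge and O4 a formal negative charge. C2 bears an ethyl group and no hydrogen. The alkyne `COC(=O)[C:7]#[C:1]C(F)(F)F` has its triple bond between C7 and C1, and neither of these carbons bears a hydrogen. C7 bears a methyl ester group, joined through its carbonyl carbon, and C1 bears a trifluoromethyl group. The alkyne is drawn without formal charges, and neither molecule holds a ring as drawn.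

Two bonds form between the molecules. C2-C7 joins the ethyl-bearing carbon of the nitrile oxide to the ester-bearing carbon of the alkyne. O4-C1 joins the oxygen of the nitrile oxide to the alkyne carbon that holds the trifluoromethyl group. With the ring written in localised bonds, C2-N6 drops to a double bond, and C7-C1 drops to a double bond as well. No atom is lost, and every atom of the two molecules stands in the product. The ethyl, ester and trifluoromethyl groups keep their own bonds as drawn.

The product `CC[c:2]1[n:6][o:4][c:1](C(F)(F)F)[c:7]1C(=O)OC` is an uncharged five-membered isoxazole ring, closed by the two new bonds. O4 now bears C1 as well as N6, C2 now bears C7 beside its ethyl group, and the ester and trifluoromethyl groups stand on neighbouring ring carbons.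

B3LYP-D3(BJ)/def2-SVP for energies, geometries and harmonic frequencies alike, ideal gases at 298.15 K and 1 atm each; in this class two molecules meet at the saddle point, and barriers count from the separated molecules. The Gibbs free energy of activation is the electronic barrier plus the changes in zero-point energy and thermal enthalpy, plus the entropy term, which is minus the temperature times the change in entropy. 4.4 kcal/mol in electronic energy, 18.5 kcal/mol in free energy: a correction of +14.1 kcal/mol. Two molecules become one unit at the saddle point, so free motion turns into vibration: the entropy term alone comes to +13.8 kcal/mol. Over 118 counted reactions of the class: a median of +13.4 kcal/mol, +11.8 kcal/mol to +15.2 kcal/mol for four in five; here it lies inside that range. Among these reactions a correction of +13.4 kcal/mol brought the electronic barrier to the one in free energy, within a margin of 1.8 kcal/mol, in at least four cases in five. Here: 17.8 kcal/mol by the sum, 18.5 kcal/mol by the calculation: 0.7 kcal/mol apart, inside the margin.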